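Two bonds have to be made in `CC[CH:8]=[N+:6]=[N-:2].C[C:1]1=[CH:3]C1>>CC[C@@H:8]1[N:6]=[N:2][C@H:3]2C[C@@:1]12C`, C8-C1 and N2-C3, and no bond is lost: C8-N6 and C1-C3 each drop to a single bond. N6-N2 is drawn as a double bond on both sides of the arrow.

What does the diazo compound `CC[CH:8]=[N+:6]=[N-:2]` bring to this? Its chain of three atoms runs C8, N6, N2. C8 bears an ethyl group and one hydrogen, N6 stands in the middle with a formal positive charge, and N2 is the terminal atom with a formal negative charge. The two ends of this chain, C8 and N2, are the atoms that take up new bonds.

And the other partner? The cyclopropene `C[C:1]1=[CH:3]C1` is a three-membered ring with its double bond between C1 and C3. C1 bears a methyl group, C3 bears a hydrogen, and the third ring atom is a methylene carbon bonded to both. C8 becomes bonded to C1, the carbon with the methyl group, and N2 becomes bonded to C3, the carbon with the hydrogen.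

Which rings does the product hold? In `CC[C@@H:8]1[N:6]=[N:2][C@H:3]2C[C@@:1]12C` the atoms C8, N6, N2, C3 and C1 close a five-membered ring, and C1-C3 is shared with the three-membered ring, which remains. No atom of the product has a formal charge. C1 has four carbon neighbours: its methyl group, the methylene carbon, C3 and C8. C8, C1 and C3 are drawn as three stereocentres.

What lies between the partners and the product? The path passes one saddle point, and at it the reacting atoms form a ring of five atoms.

No structure was relaxed in a solvent: each number there rests on single points at the gas-phase geometries and is set against the gas phase; energies are electronic, at B3LYP-D3(BJ)/def2-SVP, the barrier counted from the complex of the two partners; 0.5 kcal/mol or less counts as about the same.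

The calculation finds a barrier of 11.0 kcal/mol in the gas phase for this step.

In acetonitrile the conductor-like model raises the barrier by 0.2 kcal/mol and SMD raises it by 0.4 kcal/mol: both count as about the same as in the gas phase.

In toluene the conductor-like model raises the barrier by 0.1 kcal/mol and SMD raises it by 0.5 kcal/mol: both count as about the same as in the gas phase.

Between the two solvents in the conductor-like model the barrier differs by 0.1 kcal/mol, which counts as about the same.

By charge is meant the IAO charge.

The labelled atoms are the carbons C8, C1 and C3 and the nitrogens N6 and N2: at them C8-C1 and N2-C3 form, C8-N6 and C1-C3 drop to a single bond, and N6-N2 stands double as drawn on both sides.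

Signs aside, the labelled atoms bear 0.23 e less charge at the transition state than at the reactant end of the path.

In every 100 steps computed alike whose labelled atoms bear over 0.10 e less charge, signs aside, at the transition state, acetonitrile in the conductor-like model lowers the barrier in 31, raises it in 33 and leaves it about the same in 36: this step belongs to the 36 with about the same barrier; in SMD acetonitrile leaves this step's barrier about the same.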